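Start with the reactant, `C[CH2:6][C:3](=[O:1])/[C:4](O)=[CH:7]/N`. The ketone carbon C3 carries its oxygen O1, the methylene C6 of an ethyl group, and the alkene carbon C4. C4 bears a hydroxyl group and is double-bonded to C7, and C7 bears an amino group and one hydrogen. So the ethyl group and the amino-bearing carbon sit at the two ends of a three-carbon chain, C3, C4, C7.

The product is `C[CH2:6][C@H:7](N)[C:4](O)=[C:3]=[O:1]`. Here the ethyl group has moved across. C6-C3 breaks and C6-C7 forms. C4-C7 drops to a single bond, and C4-C3 rises to a double bond, which leaves C3 double-bonded on both sides, to C4 and to O1. C7 now holds four different groups and is a stereocentre. At the saddle point C6, C3, C4 and C7 form a four-membered ring of reacting atoms, with O1 hanging outside it.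

A carbon group has to leave one carbon and arrive at another two positions along. How high is the barrier for that, and how does the number differ from one level of theory to another? And what does the product cost in energy against the reactant?

A word on conventions comes before any energy: the level is B3LYP-D3(BJ)/def2-SVP in the gas phase and the energies are given in electronic energy, unless something else is named; a barrier is counted from the minimum at the reactant end of the path. The saddle point and the two minima beside it were optimised at that level only, and every other level is a single point on those structures.

For the shift of the ethyl group, keeping the structures of the saddle point and of the minima on both sides as B3LYP-D3(BJ)/def2-SVP gave them, the barrier in electronic energy above the minimum at the reactant end of the path in the gas phase is 83.6 kcal/mol at B3LYP-D3(BJ)/def2-SVP, 85.1 kcal/mol at B3LYP/def2-SVP, 86.8 kcal/mol at M06-2X/def2-TZVP and 86.0 kcal/mol at ωB97M-V/def2-TZVP.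

Now the reaction energies. The geometry's own level gives a reaction energy of 31.2 kcal/mol in electronic energy between the minima at the two ends of the path at B3LYP-D3(BJ)/def2-SVP in the gas phase. Leaving out the dispersion term gives a reaction energy of 32.6 kcal/mol in electronic energy between the minima at the two ends of the path at B3LYP/def2-SVP//B3LYP-D3(BJ)/def2-SVP in the gas phase. Next comes a reaction energy of 29.3 kcal/mol in electronic energy between the minima at the two ends of the path at M06-2X/def2-TZVP//B3LYP-D3(BJ)/def2-SVP in the gas phase. The fourth value is a reaction energy of 28.8 kcal/mol in electronic energy between the minima at the two ends of the path at ωB97M-V/def2-TZVP//B3LYP-D3(BJ)/def2-SVP in the gas phase.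

That leaves the shifts in the barrier against the geometry's own level. As for dispersion, at B3LYP-D3(BJ)/def2-SVP, in electronic energy, the D3(BJ) dispersion term lowers the barrier, counted from the minimum at the reactant end of the path, by 1.5 kcal/mol. For the next level, going from B3LYP-D3(BJ)/def2-SVP to M06-2X/def2-TZVP//B3LYP-D3(BJ)/def2-SVP, in electronic energy in the gas phase, raises the barrier, counted from the minimum at the reactant end of the path, by 3.2 kcal/mol. Finally, going from B3LYP-D3(BJ)/def2-SVP to ωB97M-V/def2-TZVP//B3LYP-D3(BJ)/def2-SVP, in electronic energy in the gas phase, raises the barrier, counted from the minimum at the reactant end of the path, by 2.4 kcal/mol.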